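`[Ni:3]([Cl:2])(<-[C:4]1N(C=CN1C(C)C)C(C)C)[CH2:5][CH2:6]c1cccc(Cl)c1S(=O)(N1CCN(CC1)C(C1CC1)=O)=O`

The organic partner is an arylethyl chain held on Ni3 through C5, and you asked what it costs to move H6 in this step: `[Ni:3]([Cl:2])(<-[C:4]1N(C=CN1C(C)C)C(C)C)[CH2:5][CH2:6]c1cccc(Cl)c1S(=O)(N1CCN(CC1)C(C1CC1)=O)=O>>[NiH:3]<-1(<-[C:4]2N(C(C)C)C=CN2C(C)C)(<-[CH:6](=[CH2:5]1)c1c(S(N2CCN(CC2)C(C2CC2)=O)(=O)=O)c(Cl)ccc1)[Cl:2]`. The step is a beta-hydride elimination at nickel. C6 carries the aryl ring, which bears a chloro group and a sulfonyl group, and the sulfonyl group leads to a piperazine ring capped by a cyclopropyl carbonyl. The source of both energies and geometries is a neural network potential named OrbMol v2. At the start Ni3 holds a diisopropyl imidazolylidene carbene and chloride. At the start H6 and C6 are held by Ni3 in an agostic contact, which the drawing does not show. An arrow shows a ligand atom that lends electrons to the metal, and neighbouring carbons with arrows are held side-on as one unit. By the drawing, Ni3-H6 forms while C6-H6 breaks; C6 joins Ni3 as part of the bound alkene. At the start C5 stands across Ni3 from C4, at the end the former H6 from Cl2; forms with the ligands rearranged were not examined. The complex was taken as a singlet throughout.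

The forecaster saw the drawing, the kind of step, the method and a note on the starting form, but no number. The forecaster judged the start to lie far along the path already, with the open site on the metal occupied and C6-H6 stretched, and it looked for a small barrier, as no rotation or ligand loss was needed. Still, it allowed a cost for tightening the agostic contact and bending C5 away from its place. The carbene, a strong donor, seemed to enrich the metal in electrons, which favoured back-donation into the forming alkene and cleavage of the carbon-hydrogen bond, and its isopropyl groups looked too modest to get in the way. The forecaster reasoned that C6 was benzylic, which weakened C6-H6 somewhat, yet judged that the ortho sulfonyl group twisted the ring, limited its conjugation with the new alkene and crowded the metal's surroundings. The withdrawing chloro and sulfonyl groups seemed to help back-donation a little. It judged nickel-hydrogen bonds only moderately strong and the agostic start well stabilised, and it expected a product slightly uphill. The saddle was placed late, near the hydride geometry.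

Now for what the calculation found, taking the lengths first. C6-H6 is 1.22 Å at the outset, and at the outset Ni3-C6 stands at 2.08 Å. At the top Ni3-H6 measures 1.44 Å; it is 1.61 Å at the outset and 1.43 Å at the finish. The saddle-point length of C6-H6 is left out, as the method fixes it less well. Ni3-C5 goes from 1.89 Å at the outset to 2.00 Å at the top. At the top C5-C6 measures 1.40 Å; it is 1.48 Å at the outset and 1.36 Å at the finish. At the outset Ni3-Cl2 is 2.18 Å, at the top 2.23 Å, at the finish 2.26 Å. Ni3-C4 goes from 1.96 Å through 1.91 Å at the top to 1.88 Å.

Then come the energies. OrbMol v2 approximates ωB97M-V/def2-TZVPD; a small network taught at this level on like steps corrected the electronic energies. Zero-point energy is missing from the electronic energies, and a hydrogen moves in this step. The zero is the starting form, with gas-phase electronic energy. This step has a barrier that comes to 3.0 kcal/mol. A single starting conformer underlies the barrier. The step ends 1.4 kcal/mol above its start. In one direction, forward or back, the barrier lies near the error of the method.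

How did the forecast do? The guess for the barrier, 6.0 kcal/mol, turned out 3.0 kcal/mol too high. On end minus start the forecaster said 3.0 kcal/mol, which is 1.6 kcal/mol too high. For Ni3-H6 at the transition state the guess was 1.45 Å, 0.01 Å too long. The other steps of the cycle were left out.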